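The step as drawn: `CO[C:8](=[S:5])[O:4][c:3]1ccc(-c2ccncc2)cc1>>CO[C:8]([S:5][c:3]1ccc(-c2ccncc2)cc1)=[O:4]`. On the left, C3 is a carbon of a benzene ring that carries a pyridine ring para to C3. O4 links C3 to C8, and C8 carries a methoxy group and the doubly bonded S5. On the right, C3 is bonded to S5, while C8 keeps the methoxy group and now has O4 doubly bonded.

The step drawn here, read from left to right, is a 1,3 shift of an aryl group from oxygen to sulfur in O-aryl thiono compounds.

Reading the drawing, C3-S5 forms and C3-O4 breaks, both at the same ring carbon. O4-C8 rises to a double bond, and C8-S5 drops to a single bond. Open questions: how long are the two bonds at C3 at the saddle point, and how far has each come? What happens to the charge on O4 and S5? How high is the climb, and where does the step end?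

Lengths at the two ends give the scale: the optimised structures have a C3-O4 distance of 1.39 Å at the reactant end of the path and a C3-S5 distance of 1.78 Å at the product end of the path. Between them, the saddle point has lengths of 2.29 Å for C3-S5 and 1.84 Å for C3-O4 at the transition state.

For progress, by bond order is meant the Wiberg bond order in the IAO basis, by charge the IAO charge, at B3LYP-D3(BJ)/def2-SVP. The saddle point has a bond order of 0.53 for C3-S5 at the transition state and a bond order of 0.44 for C3-O4. Around C8 it has a bond order of 1.39 for O4-C8 and a bond order of 1.29 for C8-S5. C3-S5 has made 52% of its change in bond order, and C3-O4 has made 53% of its change in bond order. The transition state is central, and along the path the bonds change in one stage.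

Now the charges on the two heteroatoms. O4 carries -0.31 e on O4 at the reactant end of the path, then -0.40 e on O4 at the transition state. S5 carries -0.18 e on S5 at the reactant end of the path, then -0.05 e on S5 at the transition state.

On to the height of the climb. Unless something else is named, an energy here is an electronic energy at PBE0-D3(BJ)/def2-TZVP on geometries from B3LYP-D3(BJ)/def2-SVP in the gas phase and a barrier is counted from the reactant at its lowest located minimum. How much does that height depend on the method? On the geometries optimised at B3LYP-D3(BJ)/def2-SVP, the saddle point's and those of the minima on both sides, the barrier in electronic energy above the reactant at its lowest located minimum in the gas phase comes to 43.2 kcal/mol at B3LYP-D3(BJ)/def2-SVP, 41.0 kcal/mol at B3LYP-D3(BJ)/def2-TZVP, 44.7 kcal/mol at ωB97X-D/6-311+G(d,p), 45.2 kcal/mol at ωB97X-D/def2-TZVP and 41.8 kcal/mol at PBE0-D3(BJ)/def2-TZVP.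

The step ends at a reaction energy of -15.6 kcal/mol in electronic energy between the reactant and the product, each at its lowest located minimum at PBE0-D3(BJ)/def2-TZVP//B3LYP-D3(BJ)/def2-SVP in the gas phase.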